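Notes to self. The first reaction is `O[C-:12]=[NH2+:5].[H]/[N:13]=[CH:11]\O>>[H]/[N:5]=[C:12](\O)[CH:11](O)[NH2:13]`, and the second reaction is `N[C:7]#[CH:6].[H]/[N:8]=[NH+:9]\[N-:4]O>>N[C:7]1=[CH:6][NH:8][NH:9][N:4]1O`. Which has the higher barrier, the coupling of a charged hydroxy carbon unit to an imidic acid with a hydrogen shift, or the ring closure of an amino alkyne with a charged three-nitrogen chain, and is it the same reaction in electronic energy and in free energy?

Start with the first reaction and its charged reactant, `O[C-:12]=[NH2+:5]`. C12 carries a hydroxyl group and a formal minus charge, and it has no hydrogen of its own. N5 carries a formal plus charge and two hydrogens, one of them H5. These two atoms are joined by a double bond, which puts the plus and the minus on neighbouring atoms. The other reactant, `[H]/[N:13]=[CH:11]\O`, is a small neutral imidic acid. C11 bears a hydroxyl group and a hydrogen, N13 bears a hydrogen, and a double bond joins them.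

Now read what has to change. C12-C11 forms, and that is the new carbon-carbon bond. N13-H5 forms and N5-H5 breaks, which carries H5 from one nitrogen to the other. C11-N13 drops to a single bond. The product is `[H]/[N:5]=[C:12](\O)[CH:11](O)[NH2:13]`, an open chain running N5, C12, C11, N13, with no formal charge anywhere. N5 keeps one hydrogen and its double bond. N13 now has two hydrogens, and it is an amino group in the product. C11 ends up with four different substituents: a hydrogen, a hydroxyl group, the amino group and C12. Both hydroxyl groups are still where they were.

Now the second reaction. The alkyne `N[C:7]#[CH:6]` has a hydrogen on its terminal carbon, C6, and an amino group on C7. The other reactant, `[H]/[N:8]=[NH+:9]\[N-:4]O`, is a chain of three nitrogens. N8 bears a hydrogen, N9 bears a hydrogen and a formal plus charge, and N4 bears a hydroxyl group and a formal minus charge. Here too the two charges sit on neighbouring atoms.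

N4-C7 forms and N8-C6 forms, which ties the two ends of the nitrogen chain to the two ends of the alkyne. N9-N8 drops to a single bond. C7-C6 is drawn triple in the alkyne and double in the product. The product is `N[C:7]1=[CH:6][NH:8][NH:9][N:4]1O`, a ring of five atoms, going round as C7, C6, N8, N9, N4. Every hydrogen stays on the atom that held it at the start, and the amino group and the hydroxyl group stay too. The new things are the ring and the two carbon-nitrogen bonds, and the formal charges are gone.

Comparing the drawings: each reaction has a reactant with a plus and a minus side by side, and each ends in a product free of formal charge. Each keeps its hydroxyl groups and its amino group, where it has one. The first reaction ends in an open chain and the second reaction in a ring. The first reaction builds a carbon-carbon bond, the second reaction two carbon-nitrogen bonds. The atoms differ as well: the first reaction has two carbons, two nitrogens and two oxygens among its heavy atoms, the second reaction two carbons, four nitrogens and one oxygen.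

Set beside each other, in the first reaction a hydrogen is among the atoms whose bonds form or break, in the second reaction none is; both start from two molecules and end as one; the two are paired because their electronic barriers lie within 5.0 kcal/mol, their heavy atoms within three, they share no molecule and are not of one class.

All barriers here stand at ωB97M-V/def2-TZVP on geometries from B3LYP-D3(BJ)/def2-SVP in the gas phase; each barrier is counted from the separated molecules. Temperature 298.15 K; zero-point and thermal terms from a frequency calculation at B3LYP-D3(BJ)/def2-SVP.

The barrier of the first reaction, kind by kind, in kcal/mol: 20.7 (electronic energy), 19.4 (with zero-point energy), 18.6 (enthalpy), 30.9 (free energy, harmonic, 1 atm), 29.0 (free energy, low modes after Grimme, 1 M).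

The second reaction's barrier in kcal/mol: electronic energy 18.6; with zero-point energy 20.1; enthalpy 18.9; free energy (harmonic, 1 atm) 32.2; free energy (low modes after Grimme, 1 M) 30.3.

Moving the standard state from 1 atm to 1 M lowers both free-energy barriers by 1.9 kcal/mol at 298.15 K (RT ln 24.46): in each reaction two molecules become one saddle point. What is left of the last step once the standard state is set aside, about +0.1 in the first reaction and about 0.0 kcal/mol in the second, is the low modes' treatment after Grimme.

In electronic energy the first reaction's barrier is the higher by 2.1 kcal/mol; in free energy (low modes after Grimme, 1 M) the second reaction's is, by 1.3 kcal/mol: the order has turned round. Zero-point energy gives -2.8, the step to enthalpy +0.4, the step to free energy -1.0 and the last step 0.0 kcal/mol to the first reaction's barrier less the second's; a plus raises the first reaction's barrier against the second's. No other step moves the gap as far as zero-point energy does; that step leads in 57 of every 100 pairs of this kind (a hydrogen at the changing bonds in one reaction alone; both from two molecules to one) chosen as this one is, computed alike, in which one step leads at all. With zero-point energy the first reaction's barrier changes by -1.3 and the second reaction's by +1.5 kcal/mol: the lower step is the first reaction's.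

In the drawing, N5-H5 sits on the positively charged nitrogen of the reactant, beside the negatively charged carbon. Before anything changes the first reaction has six bonds to hydrogen as drawn, the second six. Above 2,500 cm-1 the first reaction has six modes in the two separate molecules and five at the saddle point, the second six and six; in both the first count equals the number of bonds to hydrogen atoms; the first reaction has one such mode fewer at its saddle point and one bond to hydrogen that breaks, N5-H5; the second reaction has none fewer and none that breaks. Of the two zero-point steps the modes above 2,500 cm-1 give -5.6 in the first reaction and -0.7 kcal/mol in the second, the lower in the first reaction; all other modes together give +4.3 in the first and +2.2 kcal/mol in the second. The zero-point step is the lower where a hydrogen is among the atoms whose bonds form or break, as in 67 of 100 pairs of this kind; here every pair of the kind is counted, whichever step leads, and only the two zero-point steps are compared. The modes above 2,500 cm-1 are the stretches of the bonds to hydrogen; in the first reaction the hydrogen whose bond breaks has no such stretch at the saddle point, and that stretch's zero-point energy comes off the barrier; all other modes together close again 2.1 kcal/mol of the gap of 4.9 kcal/mol that the modes above 2,500 cm-1 put between the two zero-point steps.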